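The question: which bonds change in this step, and what computed barrier belongs to it? As drawn, `C[C@H:4]1[CH:7]=[C:1](C(F)F)[CH2:9][N:2]=[N:8]1>>C/[CH:4]=[CH:7]/[C:1](C(F)F)=[CH2:9].[N:2]#[N:8]` carries a methyl group and one hydrogen on the stereocentre C4, two hydrogens on C9, and a difluoromethyl group on C1, the ring carbon next to C9. The step drawn here, read from left to right, is a retro-Diels-Alder loss of dinitrogen from a 3,6-dihydropyridazine to a diene. The reactant `C[C@H:4]1[CH:7]=[C:1](C(F)F)[CH2:9][N:2]=[N:8]1` is a six-membered ring running C4, C7, C1, C9, N2, N8, with one double bond between C7 and C1 and another between N2 and N8. Two bonds break, C4-N8 and C9-N2, and the ring opens. The N2-N8 unit leaves as dinitrogen `N#N`, in which the two atoms share a triple bond. C4-C7 rises to a double bond and C1-C9 rises to a double bond, while C7-C1 drops to a single bond. The product `[CH2:9]=[C:1](/[CH:7]=[CH:4]/C)C(F)F` is an open-chain diene whose C4-C7 double bond is drawn trans, with the methyl group on C4 opposite C1. C4 is no longer a stereocentre.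

Every barrier is taken from the reactant at its lowest located minimum; the level is B3LYP-D3(BJ)/def2-SVP throughout, and the kind of energy is electronic; the structures are the gas-phase ones throughout, and a solvent model is laid on them in single-point calculations. This step's barrier is 9.1 kcal/mol in the gas phase and 10.0 kcal/mol in a conductor-like polarizable continuum model of toluene; the shift with the change of medium is +0.9 kcal/mol. With 345 steps of this class counted, the shifts centre on a median of +1.0 kcal/mol, with eight of ten inside +0.5 kcal/mol to +1.2 kcal/mol; this step belongs to those counted and lies within that span. Turning to a further step of this class, add 1.0 kcal/mol to the value in the gas phase, and the result estimates that step's barrier in the conductor-like model of toluene; the margin that goes with the estimate is 0.5 kcal/mol, the farthest that the span runs from its median; the margin speaks of the shift alone and leaves open whether the continuum model is right. Worked through for this step, 9.1 kcal/mol plus 1.0 kcal/mol equals 10.1 kcal/mol; the barrier computed in the conductor-like model of toluene is 10.0 kcal/mol, so that 0.1 kcal/mol lies between the two, inside the margin; without the 1.0 kcal/mol of the rule the gap is 0.9 kcal/mol.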